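Both paths set out from the same two molecules, `[S-][N+]#Cc1ccccc1` and `C=CB(OC)OC`. The labelled drawing `c1ccc([C:2]#[N+:5][S-:3])cc1` has a chain that runs from C2, which bears the phenyl ring, through N5 to S3, with a formal positive charge on N5 and a formal negative charge on S3. The other molecule, `COB(OC)[CH:6]=[CH2:1]`, carries a boron atom with two methoxy groups on C6, and C1 is the methylene end of its carbon-carbon double bond. Each drawn product holds a five-membered ring. On both paths C1-C6 drops to a single bond, and C2-N5 is drawn as a double bond in the products.

The fork lies in which end of the chain meets which carbon. On the substituted carbon at sulfur path, `c1ccc([C:2]#[N+:5][S-:3])cc1.COB(OC)[CH:6]=[CH2:1]>>COB(OC)[C@@H:6]1[S:3][N:5]=[C:2](c2ccccc2)[CH2:1]1`, C2-C1 forms and S3-C6 forms, and the boron-bearing carbon ends up bonded to sulfur. On the substituted carbon at carbon path, `c1ccc([C:2]#[N+:5][S-:3])cc1.COB(OC)[CH:6]=[CH2:1]>>COB(OC)[C@H:6]1[C:2](c2ccccc2)=[N:5][S:3][CH2:1]1`, C2-C6 forms and S3-C1 forms, and the boron-bearing carbon ends up bonded to C2.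

Three questions stand open. How far have the new bonds come at each transition state? How high is each barrier? And what tells the two transition states apart?

Take the substituted carbon at sulfur path. Progress is counted in bond order, and by bond order is meant the Wiberg bond order in the IAO basis, at B3LYP-D3(BJ)/def2-SVP. For the bond that joins the two carbons, C2-C1 has made 27% of its change in bond order at the transition state of the substituted carbon at sulfur path. For the bond that reaches sulfur, S3-C6 has made 19% of its change in bond order.

The substituted carbon at carbon path pairs the ends the other way round. Its bond between the two carbons comes out like this in the calculation: C2-C6 has made 26% of its change in bond order at the transition state of the substituted carbon at carbon path. For the other new bond, S3-C1 has made 30% of its change in bond order. Which of these two has come further? S3-C1 and C2-C6 are about equally far along at the transition state of the substituted carbon at carbon path.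

Now the heights. Energies enter here, and unless the sentence names something else, read every energy as electronic energy at ωB97M-V/def2-TZVP on geometries from B3LYP-D3(BJ)/def2-SVP in the gas phase and every barrier as measured from the separated molecules. The barrier in electronic energy above the separated molecules at ωB97M-V/def2-TZVP//B3LYP-D3(BJ)/def2-SVP in the gas phase on the substituted carbon at carbon path, 4.0 kcal/mol, and that on the substituted carbon at sulfur path, 3.3 kcal/mol, are about the same. Put as a gap, the barrier in electronic energy above the separated molecules at ωB97M-V/def2-TZVP//B3LYP-D3(BJ)/def2-SVP in the gas phase of the substituted carbon at sulfur path and that of the substituted carbon at carbon path lie 0.7 kcal/mol apart, which counts as about the same. For the verdict, the substituted carbon at sulfur path and the substituted carbon at carbon path lie too close to name a winner.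

What tells the two transition states apart? One question is how far the forming bonds have come on average: the mean share of their change in bond order that the two forming bonds have made at the transition state of the substituted carbon at carbon path, 28%, and that at the transition state of the substituted carbon at sulfur path, 23%, are about the same. The next is the synchronicity: the synchronicity at the transition state of the substituted carbon at carbon path, 0.93, is larger than that at the transition state of the substituted carbon at sulfur path, 0.83. And where along the way from reactants to products do the transition states stand? The transition state is early in both paths.

The products remain. They differ in the place of the boron group on the ring: next to sulfur in one, next to C2 in the other. For the energy of the whole change, the reaction energy in electronic energy between the separate, relaxed molecules of the two sides at ωB97M-V/def2-TZVP//B3LYP-D3(BJ)/def2-SVP in the gas phase on the substituted carbon at carbon path, -52.8 kcal/mol, and that on the substituted carbon at sulfur path, -52.5 kcal/mol, are about the same.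

And the barriers at the level that gave the geometries? The barrier in electronic energy above the separated molecules at B3LYP-D3(BJ)/def2-SVP in the gas phase on the substituted carbon at carbon path, -0.9 kcal/mol, and that on the substituted carbon at sulfur path, -1.3 kcal/mol, are about the same.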